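Look at `Clc1cccc(-c2ccccc2[C:1]2=[CH:6][C:2](=[O:4])[C:8](=[O:9])[O:5]2)c1>>Clc1cccc(-c2ccccc2[C:1]([CH:6]=[C:2]=[O:4])=[O:5])c1.[C-:8]#[O+:9]`: the bonds that have to be broken are O5-C8 and C8-C2. And the bonds to be made? No pair of atoms that stands apart on the left is joined on the right; what you get are new bond orders between atoms already bonded.

As drawn, from left to right, this step is a loss of carbon monoxide from a furan-2,3-dione to an alpha-oxoketene.

You start from one molecule, built on a five-membered ring that holds one oxygen, and you end with two molecules. What do those two cuts take out of the ring? One carbon, C8, and it leaves with its oxygen O9 as carbon monoxide, the small molecule on the product side. C8-O9 is drawn double on the left, as a carbonyl group, and triple on the right, with a formal minus charge on C8 and a formal plus charge on O9.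

What becomes of the open chain that remains, the larger product? O5 has lost C8, and O5-C1 rises to a double bond: C1 is now a ketone carbon. C6-C1 drops to a single bond. C2-C6 rises to a double bond, and C2 is the ketene carbon of the product.

What sits at the reacting atoms? C6 carries one hydrogen. C1 carries a phenyl ring, and ortho to C1 on that ring stands a second aryl group, a phenyl ring whose chlorine is meta to the link between the two rings.

The class is one in which one molecule becomes two; the level is B3LYP-D3(BJ)/def2-SVP in the gas phase, for geometries and harmonic frequencies too; the two reaction energies told here are taken between the separate, relaxed molecules of the two sides, as the product side's energy less the reactant side's; free energies are for ideal gases at 298.15 K, each species at 1 atm. In electronic energy the reaction energy is 21.8 kcal/mol, in free energy 6.3 kcal/mol: this step's correction comes to -15.5 kcal/mol. One molecule ends as two, so vibration has turned into free motion: the entropy term alone comes to -12.6 kcal/mol; the rest of the correction, -2.9 kcal/mol, is zero-point energy and thermal enthalpy. Across all classes, over 8,144 computed steps in which one molecule becomes two (none larger than 24 non-hydrogen atoms), the correction has a median of -15.1 kcal/mol, and four in five lie between -17.1 kcal/mol and -13.3 kcal/mol; where no class is known, take 15.1 kcal/mol off the electronic reaction energy and keep a margin of 2.0 kcal/mol. The margin is too narrow for some kinds of splitting, though, which take off about 18 kcal/mol. In this class by itself 350 steps are counted: a median correction of -15.7 kcal/mol, with four in five from -16.2 kcal/mol to -14.9 kcal/mol; this step lies inside that range. With the class known, take 15.7 kcal/mol off a further step's electronic reaction energy to get the one in free energy, with a margin of 0.8 kcal/mol, that range's farthest reach from its median; the two margins come from how far the corrections scatter; the error of the level itself is in neither. Worked on this step, the rule by the count of molecules gives 6.7 kcal/mol; computed: 6.3 kcal/mol; 0.4 kcal/mol apart, inside the count's margin of 2.0 kcal/mol. The class's rule yields 21.8 kcal/mol less 15.7 kcal/mol, that is 6.1 kcal/mol, and leaves 0.2 kcal/mol to the computed 6.3 kcal/mol: inside the class's margin of 0.8 kcal/mol; on this step the class's rule is the closer of the two. This step's electronic reaction energy is better taken from ωB97M-V/def2-TZVP, which on the same geometries gives +13.6 kcal/mol.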